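`CCN=[C:6]=[N:9]C.C[C:3](=[O:7])[OH:4]`

N9-H4 and C6-O7 have to be made and O4-H4 has to be broken in `CCN=[C:6]=[N:9]C.C[C:3](=[O:7])[OH:4]>>CC/N=[C:6](/[NH:9]C)[O:7][C:3](C)=[O:4]`. The step drawn here, read from left to right, is an addition of a carboxylic acid to a carbodiimide over a ring of six, giving the O-acylisourea.

On the left stand two molecules. The carbodiimide has C6 in the middle, double-bonded to two nitrogens: N9 carries a methyl group, and the other nitrogen carries an ethyl group. The acid is acetic acid, in which C3 carries a methyl group, the carbonyl oxygen O7 and the hydroxyl oxygen O4, with H4 bonded to O4.

On the right stands one molecule, which holds every atom of both partners. H4 passes from O4 to N9, and N9-C6 drops to a single bond. N9 now has three neighbours: its methyl carbon, the former H4 and C6. The new C6-O7 bond ties the acid's former carbonyl oxygen to the middle carbon of the carbodiimide. At the acid's end, O7-C3 drops to a single bond and C3-O4 rises to a double bond. O4 is now the carbonyl oxygen of an acetyl group, and O7 is the bridge between C3 and C6. C6 has three neighbours in the product: N9, O7 and the nitrogen with the ethyl group, to which it is double-bonded.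

Each reaction energy is taken between the separate, relaxed molecules of the two sides; the comparison is of electronic energies in the gas phase; one set of geometries, optimised at B3LYP-D3(BJ)/def2-SVP, serves both levels. At B3LYP-D3(BJ)/def2-SVP this step's reaction energy is -20.9 kcal/mol; at ωB97M-V/def2-TZVP it is -18.5 kcal/mol: a shift of +2.4 kcal/mol. For this class (49 counted steps), the median shift is +2.3 kcal/mol, with eight of ten between +2.0 kcal/mol and +3.1 kcal/mol; among those counted, this step lies inside that span. For a further step of this class, the estimate of the reaction energy at ωB97M-V/def2-TZVP is the value at B3LYP-D3(BJ)/def2-SVP plus 2.3 kcal/mol, give or take 0.8 kcal/mol, as far as that span reaches from the median; what the margin covers is the shift's spread among the counted steps, not the error of either level. On this step: -20.9 kcal/mol plus 2.3 kcal/mol gives -18.6 kcal/mol; the value computed at ωB97M-V/def2-TZVP is -18.5 kcal/mol; the difference, 0.1 kcal/mol, is inside the margin.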